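`CC(C)C[C:2]1=[CH:7][CH:6]=[CH:1][S:4][C:3]1(C)C`

Two methyl groups sit on the saturated ring carbon C3, which is bonded to sulfur S4, and an isobutyl group sits on its neighbour C2 in the reaction as drawn: `CC(C)C[C:2]1=[CH:7][CH:6]=[CH:1][S:4][C:3]1(C)C>>CC(C)C[C:2](/[CH:7]=[CH:6]\[CH:1]=[S:4])=[C:3](C)C`. The step drawn here, read from left to right, is a six-electron ring opening of a 2H-thiopyran, in which the bond from sulfur to the saturated ring carbon breaks, to an open-chain thiocarbonyl compound with a cis middle double bond. The reactant is a ring of six atoms: S4, C1, C6, C7, C2 and C3. Sulfur is bonded to two carbons, C1 and C3. The ring holds two carbon-carbon double bonds, C2-C7 and C6-C1, joined through the single bond C7-C6. C1, C6 and C7 each carry one hydrogen, and C3 carries none. S4-C3 breaks. S4-C1 rises to a double bond, C3-C2 rises to a double bond and C7-C6 rises to a double bond, while C2-C7 drops to a single bond and C6-C1 drops to a single bond. In the open-chain product S4 is a terminal atom bonded to C1 alone, and C3 has become an alkene carbon. The geometries come from B3LYP-D3(BJ)/def2-SVP; the barriers, electronic energies in the gas phase, count from the reactant at its lowest located minimum. Between M06-2X/def2-TZVP and ωB97M-V/def2-TZVP this step's barrier moves by +1.1 kcal/mol: from 30.4 kcal/mol to 31.5 kcal/mol. In its class 290 steps are computed alike, median move +1.2 kcal/mol; eight of ten are found in the span from +0.8 kcal/mol to +1.4 kcal/mol: this step lies inside that span. The ωB97M-V/def2-TZVP barrier of a next step computed alike is estimated from its M06-2X/def2-TZVP barrier by adding the class's median, and 0.4 kcal/mol is the allowance: in the class itself that held for eight of ten or more of the steps. The bare distance between this step's two barriers is 1.1 kcal/mol; counting the median in, the sum is 31.6 kcal/mol, the distance 0.1 kcal/mol: within the allowance. This step is one of the 290 steps counted.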